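The chloro member is `Cl[C:3]([CH:5]=[C:2]=[O:8])=[O:4].FC[CH:7]=[O:1]>>FC[C@@H:7]1[O:4][C:3](Cl)=[CH:5][C:2](=[O:8])[O:1]1`, and the phenyl member is `c1ccc([C:3]([CH:5]=[C:2]=[O:8])=[O:4])cc1.FC[CH:7]=[O:1]>>FC[C@@H:7]1[O:4][C:3](c2ccccc2)=[CH:5][C:2](=[O:8])[O:1]1`.

One class holds both reactions shown: taken from left to right as drawn, either one is a [4+2] cycloaddition of an alpha-oxoketene with a carbonyl compound to a 1,3-dioxin-4-one.

The chloro member and the phenyl member share the same aldehyde on the left-hand side: fluoroacetaldehyde, with its carbonyl carbon C7 double-bonded to O1. They also share the same three-carbon chain in the other left-hand molecule: a ketene end, with C2 double-bonded to C5 and to O8, and a carbonyl end, with C3 double-bonded to O4, the two ends joined by the single bond between C3 and C5. On the right-hand side of each reaction stands one molecule, a six-membered ring with two oxygen atoms in it. The ring atoms, in sequence, are C7, O4, C3, C5, C2 and O1. Two bonds form, and they close the ring: O4-C7 and C2-O1. O4-C3, C5-C2 and C7-O1 each drops to a single bond, and C3-C5 rises to a double bond. The one group that changes sits on C3: a chlorine atom in the chloro member, a phenyl ring in the phenyl member. On the left-hand side it stands on the carbonyl carbon C3, an atom whose bonds change. On the right-hand side it stands on that same atom, now a ring carbon with a single bond to O4 and a double bond to C5. The new bond O4-C7 starts at O4, the neighbour of C3; C2, an end of the new bond C2-O1, lies two bonds from C3.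

The reaction energies compared come from the single level B3LYP-D3(BJ)/def2-SVP, for the gas phase; a difference of 1.0 kcal/mol or less is too close to call; above that, the lower reaction energy is the more negative or less positive one; right-hand side less left-hand side, taken between the separate, relaxed molecules of the two sides: that is either member's reaction energy; structures are not part of the comparison: reactants and products are those of B3LYP-D3(BJ)/def2-SVP, and so are the harmonic frequencies; free energy is meant at 298.15 K, with each molecule as an ideal gas at 1 atm; two molecules end as one in both reactions: translation and rotation are given up for vibration, a loss of entropy that the free energy counts and the electronic energy does not.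

The chloro member has a reaction energy of -22.6 kcal/mol in electronic energy, the phenyl member one of -35.8 kcal/mol: a difference of 13.2 kcal/mol, and the phenyl member lies lower.

Taken in free energy, the reaction energy is -2.9 kcal/mol in the chloro member's case and -15.3 kcal/mol in the phenyl member's, so that the phenyl member lies 12.4 kcal/mol lower.

On paper, the phenyl member's reaction forwards and the chloro member's backwards add up to an exchange, whose energy is the phenyl member's reaction energy less the chloro member's.

From electronic energy to free energy, +19.7 kcal/mol is the shift of the chloro member's reaction energy and +20.5 kcal/mol that of the phenyl member's; that takes the difference from -13.2 kcal/mol to -12.4 kcal/mol: a change of 0.8 kcal/mol.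

Within the class (824 counted pairs from 468 reactions), by size, reaction energies shift by 19.7 kcal/mol in the median and differences change by 0.4 kcal/mol; eight in ten differences change by no more than 0.8 kcal/mol; for the 551 pairs that can be ranked in electronic energy, the ranking in free energy is the same in 498, reversed in 3 and too close to call in 50; that count includes this pair.

Given a further pair from this class, the difference in electronic energy serves as the estimate in free energy, to within 0.8 kcal/mol eight times out of ten; the lower member stays the lower in 498 of 551 pairs that can be ranked; for a single reaction energy the median shift is 19.7 kcal/mol, two times the difference's 0.4 kcal/mol or more; the accuracy of the harmonic treatment is not what these counts test.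

For this pair the rule is off by 0.8 kcal/mol, a miss within the 0.8 kcal/mol that covers eight pairs in ten; and the phenyl member keeps the lower reaction energy from electronic energy to free energy.

How often such an estimate holds was counted on some computed cases of the class; for further cases it may hold less often.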